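`CC(=O)[C:7]#[N+:6][O-:5].C1CC1[C:2]#[CH:3]`

An acetyl group sits on C7 and a cyclopropyl group on C2 in the case discussed here, `CC(=O)[C:7]#[N+:6][O-:5].C1CC1[C:2]#[CH:3]>>CC(=O)[c:7]1[n:6][o:5][cH:3][c:2]1C1CC1`. The step drawn here, read from left to right, is a 1,3-dipolar cycloaddition of a nitrile oxide to an alkyne. The nitrile oxide `CC(=O)[C:7]#[N+:6][O-:5]` holds three reacting atoms in a chain: C7, N6 and O5. C7 is triple-bonded to N6, and its one other neighbour is the carbonyl carbon of the acetyl group, so a ketone carbonyl stands directly next to a reacting atom. N6 carries a formal positive charge and has no substituent beyond C7 and O5. O5 carries a formal negative charge and is bonded to N6 alone. The alkyne `[CH:3]#[C:2]C1CC1` has two reacting atoms, C2 and C3, joined by a triple bond. Its two ends differ as drawn: C2 bears the three-membered ring, attached through one ring carbon, and C3 bears a single hydrogen. Two bonds form in this step. C7-C2 joins the carbon of the nitrile oxide to the substituted alkyne carbon, and O5-C3 joins the oxygen to the terminal alkyne carbon. C7-N6 and C2-C3, both triple as drawn in the reactants, are each drawn as a ring bond in the product, and neither remains triple. At the saddle point the reacting atoms form a ring of five atoms: C7, N6, O5, C3 and C2. The product `CC(=O)[c:7]1[n:6][o:5][cH:3][c:2]1C1CC1` is an isoxazole, new in it being the five-membered ring, which carries the acetyl group on C7, the cyclopropyl group on C2 and a hydrogen on C3; the formal charges on N6 and O5 are gone. Counted from the separated molecules: electronic energies, gas phase, geometries from B3LYP-D3(BJ)/def2-SVP throughout. At B3LYP-D3(BJ)/def2-SVP this step's barrier is 8.8 kcal/mol, at B3LYP-D3(BJ)/def2-TZVP 11.6 kcal/mol: a move by +2.8 kcal/mol. That move has a median of +2.8 kcal/mol in its class (107 steps computed alike) and runs from +2.2 kcal/mol to +3.7 kcal/mol in eight of ten: this step lies inside that span. The barrier at B3LYP-D3(BJ)/def2-SVP with the class's median added came within 0.9 kcal/mol of the barrier at B3LYP-D3(BJ)/def2-TZVP in eight of ten or more of these steps: allow for as much on a next step of the class. Held against this step: the sum, 11.6 kcal/mol, lies 0.0 kcal/mol from the barrier at B3LYP-D3(BJ)/def2-TZVP, 11.6 kcal/mol: inside the allowance.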